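The bonds to make and break can be read off the labels in `CO[C:4]1=[C:2](OC)[C@@H:1](Oc2ccccc2)[C:7]1=O>>CO[C:4](/[C:2](OC)=[CH:1]\Oc1ccccc1)=[C:7]=O`. As drawn, from left to right, this step is an electrocyclic ring opening of a cyclobutenone to a vinylketene. C7-C1 is the one bond that breaks, and no new pair of atoms is joined. The reactant `CO[C:4]1=[C:2](OC)[C@@H:1](Oc2ccccc2)[C:7]1=O` has a four-membered ring of C1, C2, C4 and C7. C7 is the ring carbonyl carbon, joined to C1 and C4. C4 and C2 are the two ends of the ring double bond, and each carries a methoxy group. C1 is the one saturated ring carbon: it bears a hydrogen and a phenoxy group, and it is a stereocentre as drawn. The product `CO[C:4](=[C:7]=O)/[C:2](=[CH:1]\Oc1ccccc1)OC` is an open chain. Its ketene unit consists of C4, C7 and the carbonyl oxygen, with the methoxy group on C4. With the ring open, C7-C4 rises to a double bond, C4-C2 drops to a single bond, and C2-C1 rises to a double bond. C1 is an alkene carbon in the product, bearing its hydrogen and phenoxy group, and the stereocentre is gone. Across C2-C1 the drawing puts the phenoxy group on the side of C4, opposite the methoxy group on C2. The structures are the gas-phase ones throughout, and a solvent model is laid on them in single-point calculations; the level is B3LYP-D3(BJ)/def2-SVP throughout, and the kind of energy is electronic; as its zero a barrier has the reactant at its lowest located minimum. In the gas phase this step's barrier is 36.3 kcal/mol; in a conductor-like polarizable continuum model of toluene it is 36.8 kcal/mol: a change of +0.5 kcal/mol. With 919 steps of this class counted, a median shift of +0.8 kcal/mol is found, and a span of +0.3 kcal/mol to +1.1 kcal/mol for eight of ten; this step is one of the counted; it lies within that span. With a further step of the class in view, the barrier in the gas phase plus 0.8 kcal/mol serves as the estimate of the one in the conductor-like model of toluene; the margin that goes with the estimate is 0.5 kcal/mol (so far does the span reach from its median); such a margin leaves the continuum model's own error aside; at 0.5 kcal/mol the margin is over half of the median's 0.8 kcal/mol: the rule says which way the barrier shifts rather than how far. Taking this step as the case, 36.3 kcal/mol plus 0.8 kcal/mol is 37.1 kcal/mol; computed in the conductor-like model of toluene, the barrier is 36.8 kcal/mol, a distance of 0.3 kcal/mol, inside the margin; without the 0.8 kcal/mol of the rule the gap is 0.5 kcal/mol.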